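The bonds to be made and broken are read from the reaction as drawn, `Fc1ccccc1[C:3]#[N+:8][S-:4].CCO[C:2]#[CH:1]>>CCO[c:2]1[s:4][n:8][c:3](-c2ccccc2F)[cH:1]1`. As drawn, from left to right, this step is a 1,3-dipolar cycloaddition of a nitrile sulfide to an alkyne. Two bonds form, C3-C1 and S4-C2, and each joins an end of the nitrile sulfide to an end of the alkyne. The nitrile sulfide `Fc1ccccc1[C:3]#[N+:8][S-:4]` presents an open chain of three reacting atoms, C3, N8 and S4. C3 is triply bonded to N8, and N8 is singly bonded to S4. The drawing puts a formal positive charge on N8 and a formal negative charge on S4. C3 carries the one substituent of this molecule, a phenyl ring with a fluorine on the ring carbon next to the point of attachment. S4 is terminal and bears nothing further. The alkyne `[CH:1]#[C:2]OCC` has a terminal triple bond between C1 and C2. C1 bears a hydrogen, and C2 bears the oxygen of an ethoxy group. The labels pair the ends: the carbon with the aryl group meets the carbon with the hydrogen, and the sulfur meets the carbon with the ethoxy group. C3-N8 and C1-C2 remain as bonds between the same atoms: each is drawn triple in its reactant and stands as a ring bond in the product. What is new in `CCO[c:2]1[cH:1][c:3](-c2ccccc2F)[n:8][s:4]1` is a five-membered ring of C1, C2, S4, N8 and C3, in which C2 now bears S4 beside the ethoxy oxygen, C3 bears C1 beside the aryl group, and C1 keeps its hydrogen. The two formal charges of the nitrile sulfide are absent from it. Counted from the separated molecules: electronic energies, gas phase, geometries from B3LYP-D3(BJ)/def2-SVP throughout. This step's barrier is 8.2 kcal/mol at B3LYP-D3(BJ)/def2-SVP and 10.2 kcal/mol at B3LYP-D3(BJ)/def2-TZVP: it moves by +2.0 kcal/mol. The class's own record, 298 steps computed alike: a median move of +2.4 kcal/mol, eight of ten from +1.8 kcal/mol to +3.4 kcal/mol: this step lies inside that span. What to allow for on a next step of this class computed alike: 1.0 kcal/mol around the barrier at B3LYP-D3(BJ)/def2-SVP with the class's median added, as in eight of ten or more of these steps. Held against this step: the sum, 10.6 kcal/mol, lies 0.4 kcal/mol from the barrier at B3LYP-D3(BJ)/def2-TZVP, 10.2 kcal/mol: inside the allowance.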